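`CC[CH2:1][C@@H:2](CC)[O:8][C:6](SC)=[S:3]`

Let us start with what the drawing gives us. C2 carries the oxygen O8 and an ethyl group, and it is joined to C1. C1 bears an ethyl group of its own and the hydrogen H1, beside one more hydrogen. O8 leads on to C6, and C6 holds a methylsulfanyl group and the thiocarbonyl sulfur S3.

Here is the step we want on the board: `CC[CH2:1][C@@H:2](CC)[O:8][C:6](SC)=[S:3]>>CC/[CH:1]=[CH:2]\CC.CS[C:6](=[O:8])[SH:3]`.

As drawn, from left to right, this step is a Chugaev elimination.

Let us read the changes off the two sides. H1-C1 breaks, C2-O8 breaks, and H1-S3 forms. C1-C2 rises to a double bond, O8-C6 rises to a double bond, and C6-S3 drops to a single bond. At the transition state the reacting atoms form a ring of six atoms.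

What should we look for before any numbers go up? From the structures one would expect a concerted motion with no charged intermediate. The forecaster reasoned that the barrier should be set by how well the hydrogen transfer and the carbon-oxygen cleavage can be synchronised with the change from thiocarbonyl to carbonyl. The forecaster reasoned that the carbonyl gained should roughly compensate the bonds lost, so the reaction energy should come out slightly downhill.

Now we need to agree on how to count: unless something else is named, an energy here is an electronic energy at ωB97M-V/def2-TZVP on geometries from B3LYP-D3(BJ)/def2-SVP in the gas phase and a barrier is counted from the reactant at its lowest located minimum. For this saddle point the calculation gives a barrier of 41.0 kcal/mol at ωB97M-V/def2-TZVP//B3LYP-D3(BJ)/def2-SVP in the gas phase, in electronic energy, above the reactant at its lowest located minimum. The blind forecast of 36.0 kcal/mol for the barrier in electronic energy above the reactant at its lowest located minimum at ωB97M-V/def2-TZVP//B3LYP-D3(BJ)/def2-SVP in the gas phase was 5.0 kcal/mol too low.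

Where else could we begin the count? The minimum at the reactant end of the path is a starting point of its own. From there we get a barrier of 35.6 kcal/mol at ωB97M-V/def2-TZVP//B3LYP-D3(BJ)/def2-SVP in the gas phase, in electronic energy, above the minimum at the reactant end of the path.

Next, we keep the structures and change the method. One set of structures, the saddle point and the minima on both sides as optimised at B3LYP-D3(BJ)/def2-SVP, gives a barrier in electronic energy above the reactant at its lowest located minimum in the gas phase of 35.0 kcal/mol at B3LYP-D3(BJ)/def2-SVP, 41.3 kcal/mol at ωB97X-D/def2-SVP, 39.8 kcal/mol at ωB97X-D/def2-TZVP and 41.0 kcal/mol at ωB97M-V/def2-TZVP. Two of those rungs can also be read as shifts. In electronic energy in the gas phase, the change from B3LYP-D3(BJ)/def2-SVP to ωB97X-D/def2-SVP//B3LYP-D3(BJ)/def2-SVP raises the barrier, counted from the reactant at its lowest located minimum, by 6.3 kcal/mol. In electronic energy in the gas phase, the change from B3LYP-D3(BJ)/def2-SVP to ωB97X-D/def2-TZVP//B3LYP-D3(BJ)/def2-SVP raises the barrier, counted from the reactant at its lowest located minimum, by 4.8 kcal/mol.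

Where does the step lead? We find a reaction energy of 7.7 kcal/mol at ωB97M-V/def2-TZVP//B3LYP-D3(BJ)/def2-SVP in the gas phase, in electronic energy, between the minima at the two ends of the path. We also have a reaction energy of 7.1 kcal/mol at B3LYP-D3(BJ)/def2-SVP in the gas phase, in electronic energy, between the minima at the two ends of the path. The board then takes a reaction energy of 15.3 kcal/mol at ωB97M-V/def2-TZVP//B3LYP-D3(BJ)/def2-SVP in the gas phase, in electronic energy, between the separate, relaxed molecules of the two sides. The blind forecast of -3.0 kcal/mol for the reaction energy in electronic energy between the separate, relaxed molecules of the two sides at ωB97M-V/def2-TZVP//B3LYP-D3(BJ)/def2-SVP in the gas phase was 18.3 kcal/mol too low.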